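`CC(=O)[CH:7]=[N+:6]=[N-:8].C/[CH:5]=[CH:3]/CO`

The diazo carbon C7 carries an acetyl group and one hydrogen, and it is joined to N6, the middle nitrogen of the diazo unit, with N8 at the end of the chain. N6 is drawn with a formal plus charge and N8 with a formal minus charge. The other partner is a small trans alkene: C5 carries a methyl group, C3 carries a hydroxymethyl group, and each of the two carbons has one hydrogen. The reaction as drawn is `CC(=O)[CH:7]=[N+:6]=[N-:8].C/[CH:5]=[CH:3]/CO>>CC(=O)[C@@H:7]1[N:6]=[N:8][C@H:5](C)[C@H:3]1CO`.

Read from its two ends, the diazo unit offers C7 and N8 as its outer atoms, and the alkene offers C3 and C5. The drawn product pairs them up: C7 goes to C3, and N8 goes to C5. So the carbon with the acetyl group ends up bonded to the carbon with the hydroxymethyl group, and the carbon with the methyl group ends up bonded to nitrogen. C7-C3 and N8-C5 form in the same step. The product is a five-membered ring of C7, N6, N8, C5 and C3, with a nitrogen-nitrogen double bond drawn in it and no formal charges left. Nothing leaves: both nitrogens stay in the ring, and every atom of the two partners is still there in the product. At the saddle point the reacting atoms form a ring of five atoms, and the carbonyl of the acetyl group is s-trans to the C7-N6 bond.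

No structure was relaxed in a solvent: each number there rests on single points at the gas-phase geometries and is set against the gas phase; energies are electronic, at B3LYP-D3(BJ)/def2-SVP, the barrier counted from the complex of the two partners; 0.5 kcal/mol or less counts as about the same. The calculation gives a barrier of 24.5 kcal/mol in the gas phase. The acetyl group stays on C7 and the hydroxymethyl group stays on C3 in the drawn product. Acetonitrile raises the barrier by 0.2 kcal/mol in the conductor-like model and lowers it by 0.4 kcal/mol in SMD: both count as about the same as in the gas phase. Toluene raises the barrier by 0.1 kcal/mol in the conductor-like model and lowers it by 0.3 kcal/mol in SMD: both count as about the same as in the gas phase. Acetonitrile and toluene leave the barrier about where the other does, 0.1 kcal/mol apart, both in the conductor-like model. The hydroxyl group at the end of the side chain on C3 stands outside the five-membered ring as drawn. By charge is meant the IAO charge. The labelled atoms are C7, N6 and N8 of the diazo unit and C5 and C3 of the alkene: C7-C3 and N8-C5 form, C7-N6 drops to a single bond, and C3-C5 drops to a single bond. The labelled atoms bear 0.24 e less charge, whatever its sign, at the transition state than at the reactant end of the path. In every 100 steps computed alike whose labelled atoms bear over 0.10 e less charge, signs aside, at the transition state, acetonitrile in the conductor-like model lowers the barrier in 31, raises it in 32 and leaves it about the same in 37: this step belongs to the 37 with about the same barrier; in SMD acetonitrile leaves this step's barrier about the same.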